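`O[CH:5](C1CN1)[OH:3]`

Study notes, for later me. The ring of reacting atoms at the saddle point has four members, C5, O3, H3 and H5, and the step as drawn is `O[CH:5](C1CN1)[OH:3]>>O[C:5](C1CN1)=[O:3].[H][H]`. The bonds that change in this step: a hydrogen-hydrogen bond forms, a carbon-hydrogen bond breaks, a hydrogen-oxygen bond breaks and a carbon-oxygen single bond becomes a double bond; the members of its class, steps that start from one molecule, drawn from two public data sets and recomputed here, share this pattern. The class takes in which changing bonds share an atom and leaves out all else in a structure; in size the members go up to 9 non-hydrogen atoms.

The reactant is one molecule, a geminal diol. C5 has four single bonds: to two hydroxyl oxygens, to the hydrogen H5, and to a carbon of a small ring. That ring has three atoms, two carbons and a nitrogen. The ring carbon bonded to C5 carries one hydrogen, the other ring carbon is a methylene carbon, and the nitrogen carries one hydrogen. O3 is the oxygen of one of the hydroxyl groups, with two bonds, one to C5 and one to its hydrogen H3. The second hydroxyl group is the other substituent on C5 besides the ring carbon. H5 and H3 each start with a single bond to a heavier atom. C5-H5 breaks and O3-H3 breaks, H3-H5 forms in the same step, and C5-O3 rises to a double bond. Two molecules come out: dihydrogen, made of H3 and H5, and a carboxylic acid whose C5 bears the double bond to O3, the second hydroxyl group and the ring carbon.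

The two barriers told here count from the minimum at the reactant end of the path; in this class one molecule passes through the saddle point; all at B3LYP-D3(BJ)/def2-SVP, geometries and harmonic frequencies too, as an ideal gas at 298.15 K and 1 atm. Zero-point energy, thermal enthalpy and entropy all change on the way up; the first two changes, and minus the temperature times the third, make the electronic barrier a free energy of activation. This step's barrier is 74.7 kcal/mol in electronic energy and 68.6 kcal/mol in free energy: a correction of -6.1 kcal/mol. Among 102 steps of this class the correction runs from -6.9 kcal/mol to -5.4 kcal/mol in four cases of five, with -5.9 kcal/mol as its median; the step told here lies inside that range. With 5.9 kcal/mol taken off, the electronic barrier met the barrier in free energy within 1.0 kcal/mol in at least four of five counted steps; the same serves for a further step of the class. Applied here the rule yields 68.8 kcal/mol, the calculation 68.6 kcal/mol; that leaves 0.2 kcal/mol, which is inside the margin.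

How often such an estimate holds was counted on some computed cases of the class; for further cases it may hold less often.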